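On the board we have `Fc1ccccc1[C:3]#[N+:1][S-:7].C/[CH:4]=[CH:2]\C=O>>C[C@@H:4]1[S:7][N:1]=[C:3](c2ccccc2F)[C@@H:2]1C=O`. On the left, C3 carries a phenyl ring with a fluorine ortho to it, and C3 is joined to N1, which carries S7 at the end of the chain. N1 has the formal positive charge and S7 the formal negative one. In the partner, C4 carries the methyl group, C2 carries the aldehyde group, and the two share a double bond. The product has a five-membered ring. On the right, C3-C2 and S7-C4 are new bonds, C2-C4 drops to a single bond and C3-N1 stands as a double bond.

The step drawn here, read from left to right, is a 1,3-dipolar cycloaddition of a nitrile sulfide to an alkene.

From the structures one would expect S7 to be the soft nucleophilic end and C3 the electrophilic end. The forecaster reasoned that the aldehyde would pull density out of the double bond and activate the alkene. It argued that the price of the step would be a fragile sulfur-nitrogen pi interaction and one carbon-carbon pi bond. It expected the gain to be two strong new bonds plus a stable carbon-nitrogen double bond in the ring. So the step should run strongly downhill. The forecaster judged that a reactive dipole and an activated alkene would ease the climb. It pictured the sulfur-carbon bond forming early and the carbon-carbon bond late, and it thought this would relieve the need for perfect synchrony.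

Now we need a number for the climb, and we fix the terms: barriers are counted from the separated molecules; unless something else is named they are given in electronic energy, in the gas phase, at ωB97M-V/def2-TZVP//B3LYP-D3(BJ)/def2-SVP. For this saddle point the calculation finds a barrier in electronic energy above the separated molecules at ωB97M-V/def2-TZVP//B3LYP-D3(BJ)/def2-SVP in the gas phase that comes to 5.2 kcal/mol. The blind forecast of 12.0 kcal/mol for the barrier in electronic energy above the separated molecules at ωB97M-V/def2-TZVP//B3LYP-D3(BJ)/def2-SVP in the gas phase was 6.8 kcal/mol too high.

From where do we count? The same saddle point also carries a barrier in electronic energy above the complex of the two partners at ωB97M-V/def2-TZVP//B3LYP-D3(BJ)/def2-SVP in the gas phase that comes to 13.8 kcal/mol. Counted from the complex of the two partners the barrier in electronic energy at B3LYP-D3(BJ)/def2-SVP in the gas phase is 10.1 kcal/mol higher than counted from the separated molecules. Keep basis-set superposition in mind: with a double-zeta basis, partners that sit close use each other's basis functions, so the complex and the saddle point both come out a few kcal/mol too low relative to the separated molecules.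

Now the level of theory. Keeping the structures of the saddle point and of the minima on both sides as B3LYP-D3(BJ)/def2-SVP gave them, the barrier in electronic energy above the separated molecules in the gas phase is 2.7 kcal/mol at B3LYP-D3(BJ)/def2-SVP, 2.7 kcal/mol at B3LYP-D3(BJ)/6-31G(d), 5.5 kcal/mol at M06-2X/6-31G(d) and 5.2 kcal/mol at ωB97M-V/def2-TZVP. We can read the neighbours of the starting level one at a time. In electronic energy in the gas phase, the change from B3LYP-D3(BJ)/def2-SVP to B3LYP-D3(BJ)/6-31G(d)//B3LYP-D3(BJ)/def2-SVP moves the barrier, counted from the separated molecules, by 0.1 kcal/mol, which counts as about the same. In electronic energy in the gas phase, the change from B3LYP-D3(BJ)/def2-SVP to M06-2X/6-31G(d)//B3LYP-D3(BJ)/def2-SVP raises the barrier, counted from the separated molecules, by 2.7 kcal/mol.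

Where does the step lead? The step reaches a reaction energy of -48.2 kcal/mol in electronic energy between the separate, relaxed molecules of the two sides at ωB97M-V/def2-TZVP//B3LYP-D3(BJ)/def2-SVP in the gas phase. The blind forecast of -44.0 kcal/mol for the reaction energy in electronic energy between the separate, relaxed molecules of the two sides at ωB97M-V/def2-TZVP//B3LYP-D3(BJ)/def2-SVP in the gas phase was 4.2 kcal/mol too high. The path shows a reaction energy of -37.9 kcal/mol in electronic energy between the minima at the two ends of the path at ωB97M-V/def2-TZVP//B3LYP-D3(BJ)/def2-SVP in the gas phase. We also note a reaction energy of -25.3 kcal/mol in electronic energy between the minima at the two ends of the path at B3LYP-D3(BJ)/def2-SVP in the gas phase.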